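Student: When somebody quotes "the barrier" for this cycloaddition, which number is meant?

Tutor: Start with the two molecules as drawn. The diene `C[C:3]1=[CH:1][CH:4]=[CH:6]C1` is a five-membered ring whose diene carbons run C3, C1, C4, C6, and C3 bears a methyl group while C6 bears only hydrogen. The alkene partner `[CH2:7]=[C:8](F)C=O` has an unsubstituted methylene end, C7, and an inner carbon, C8, that bears both a fluorine and the formyl group. The bonds C3-C7 and C6-C8 form, and the product is `C[C@@]12C=C[C@@H](C1)[C@](F)(C=O)C2`. The reacting atoms make a ring of six atoms at the transition state, which is endo with the enal s-cis.

From the structures alone, the forecaster reasoned that the formyl group makes the alkene a willing partner and that the methyl group should help the diene give electrons to it. It reasoned that the fluorine would change the alkene's appetite only mildly, and that the fully substituted carbon made at C8 should add somewhat to the climb. For the reaction energy the forecaster expected a strong release, since two pi bonds would become two sigma bonds.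

Now a convention is needed: the level is ωB97M-V/def2-TZVP//B3LYP-D3(BJ)/def2-SVP in the gas phase and the energies are given in electronic energy, unless something else is named; a barrier is counted from the separated molecules. With that settled, the saddle point has a barrier in electronic energy above the separated molecules at ωB97M-V/def2-TZVP//B3LYP-D3(BJ)/def2-SVP in the gas phase that comes to 12.8 kcal/mol. On the height of the climb, the blind forecast of 14.5 kcal/mol for the barrier in electronic energy above the separated molecules at ωB97M-V/def2-TZVP//B3LYP-D3(BJ)/def2-SVP in the gas phase was 1.7 kcal/mol too high, which counts as a hit. The blind forecast of -31.0 kcal/mol for the reaction energy in electronic energy between the separate, relaxed molecules of the two sides at ωB97M-V/def2-TZVP//B3LYP-D3(BJ)/def2-SVP in the gas phase was 0.9 kcal/mol too high, which counts as a hit.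

The starting point of the count comes next. The two partners form a complex on their way in, and from there the calculation gives a barrier in electronic energy above the complex of the two partners at ωB97M-V/def2-TZVP//B3LYP-D3(BJ)/def2-SVP in the gas phase that comes to 17.7 kcal/mol. At the geometry's own level, counted from the complex of the two partners the barrier in electronic energy at B3LYP-D3(BJ)/def2-SVP in the gas phase is 7.2 kcal/mol higher than counted from the separated molecules. The depth of the complex is no sharp number here: in a double-zeta basis close partners borrow each other's basis functions, and that lowers both the complex and the transition state by a few kcal/mol against the separated molecules.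

Then the level of theory, with nothing else altered: with the saddle point and the minima on both sides kept as optimised at B3LYP-D3(BJ)/def2-SVP, the barrier in electronic energy above the separated molecules in the gas phase comes to 6.6 kcal/mol at B3LYP-D3(BJ)/def2-SVP, 15.9 kcal/mol at B3LYP/6-31G(d), 12.1 kcal/mol at M06-2X/def2-TZVP, 12.4 kcal/mol at ωB97X-D/6-311+G(d,p) and 12.8 kcal/mol at ωB97M-V/def2-TZVP. Set against the geometry's own level, going from B3LYP-D3(BJ)/def2-SVP to B3LYP/6-31G(d)//B3LYP-D3(BJ)/def2-SVP, in electronic energy in the gas phase, raises the barrier, counted from the separated molecules, by 9.3 kcal/mol. Likewise, going from B3LYP-D3(BJ)/def2-SVP to M06-2X/def2-TZVP//B3LYP-D3(BJ)/def2-SVP, in electronic energy in the gas phase, raises the barrier, counted from the separated molecules, by 5.5 kcal/mol. And finally, going from B3LYP-D3(BJ)/def2-SVP to ωB97X-D/6-311+G(d,p)//B3LYP-D3(BJ)/def2-SVP, in electronic energy in the gas phase, raises the barrier, counted from the separated molecules, by 5.9 kcal/mol.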